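I begin at the reactant end of the path, with the anion as drawn. Here is the whole step: `COC[C:8]1([C:5](=[O:3])[N-:2][O:4][C:6](C)=O)CCC1>>COC[C:8]1([N:2]=[C:5]=[O:3])CCC1.C[C:6](=O)[O-:4]`. As drawn, from left to right, this step is a Lossen rearrangement of an O-acyl hydroxamate anion to an isocyanate and a carboxylate ion.

The reactant holds a four-membered carbon ring. One ring carbon, C8, carries a methoxymethyl group and the carbonyl carbon C5. C5 is double-bonded to O3 and single-bonded to N2. N2 is the anionic nitrogen. N2 is joined to O4, and O4 to the acetyl carbon C6. That is the chain I must follow.

Now I compare the two sides, atom by atom. On the right, C8 is joined to N2. So C8-N2 forms. C5 has parted from C8. So C8-C5 breaks. O4 has gone off with C6 as the carboxylate ion. So N2-O4 breaks. That makes one bond formed and two broken. On the right, C5 sits between N2 and O3 in the isocyanate. The ring and the methoxymethyl group stand on both sides as drawn. I commit to those three drawn bonds as the ones to watch.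

I fix my terms now. Unless something else is named, barriers are counted from the minimum at the reactant end of the path and given in electronic energy, in a conductor-like polarizable continuum model of water, at B3LYP-D3(BJ)/ma-def2-SVP (with p functions on hydrogen); the geometries were optimised in that medium too. The charges are IAO charges and the bond orders are of Wiberg's kind, in the IAO basis.

I stop once on the climb and check N2-O4 against C8-N2. The point at 23% of the stretch of the path in which the bonds change has an electronic energy at B3LYP-D3(BJ)/ma-def2-SVP (with p functions on hydrogen) in a conductor-like polarizable continuum model of water of 21.4 kcal/mol above the minimum at the reactant end of the path, with 2.23 Å for C8-N2 (bond order 0.10), 1.64 Å for C8-C5 (0.76), 1.93 Å for N2-O4 (0.55).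

The path has a single stage. How high is the barrier to breaking N2-O4 and C8-C5? The calculation gives a barrier that comes to 26.3 kcal/mol in electronic energy above the minimum at the reactant end of the path at B3LYP-D3(BJ)/ma-def2-SVP (with p functions on hydrogen) in a conductor-like polarizable continuum model of water. Beside it I set a barrier that comes to 30.4 kcal/mol in electronic energy above the minimum at the reactant end of the path at ωB97M-V/def2-TZVP//B3LYP-D3(BJ)/ma-def2-SVP (with p functions on hydrogen) in a conductor-like polarizable continuum model of water.

Where does the transition state lie along the changes in N2-O4, C8-C5 and C8-N2? 39% of the stretch of the path in which the bonds change lies before the transition state. And how far have the changes in those three bonds come there? Judged by how far the bond changes have come at the transition state, 47% on average (under 40% early, over 60% late), the transition state is central; the per cent of the stretch says where it lies on the way, which is another measure.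

Do N2-O4 and C8-N2 change together or one after the other? Along the path N2-O4 changes before C8-N2. At what point does each of N2-O4, C8-C5 and C8-N2 reach the middle of its change? N2-O4 reaches half of its change at 29% of the stretch of the path in which the bonds change, C8-C5 reaches half of its change at 42% of that stretch, and C8-N2 reaches half of its change at 56% of that stretch.

I go on to C8-N2 near the close of the stretch, and I keep N2-O4 in view. The point at 99% of the stretch of the path in which the bonds change has an electronic energy at B3LYP-D3(BJ)/ma-def2-SVP (with p functions on hydrogen) in a conductor-like polarizable continuum model of water of 17.5 kcal/mol below the minimum at the reactant end of the path, with 1.50 Å for C8-N2 (bond order 0.87), 2.16 Å for C8-C5 (0.05), 2.75 Å for N2-O4 (0.01).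

The point at 99% of that stretch is not the path's end: its energy stands 19.6 kcal/mol above the minimum at the product end of the path. Across the whole step I have a reaction energy of -37.1 kcal/mol in electronic energy between the minima at the two ends of the path at B3LYP-D3(BJ)/ma-def2-SVP (with p functions on hydrogen) in a conductor-like polarizable continuum model of water.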